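`CCC[C:6](=[O:7])[N:8](C)[Si:1](C)(C)C>>CCC/[C:6]([O:7][Si:1](C)(C)C)=[N:8]\C`

`C[N:8]([CH:6]=[O:7])[Si:1](C)(C)C>>C/[N:8]=[CH:6]/[O:7][Si:1](C)(C)C`

Taken from left to right as drawn, the one reaction is a 1,3-shift of a silyl group from nitrogen to oxygen and so is the other.

Both the propyl member and the hydrogen member contain the same reacting core of four atoms, C6, O7, N8 and Si1, with three methyl groups on Si1 and one methyl group on N8. On the left-hand side of each stands a single molecule in which C6 is doubly bonded to O7 and singly bonded to N8, and N8 carries Si1. On the right-hand side of each stands a single molecule in which O7 carries Si1. The right-hand side has the Si1-O7 bond, which is absent from the left-hand side, and the Si1-N8 bond is gone. C6-O7 drops to a single bond and N8-C6 rises to a double bond. The one group changed from member to member is the group on C6: a propyl group in the propyl member, a hydrogen atom in the hydrogen member. On the left-hand side and on the right-hand side alike, that group stands on C6, itself an atom whose bonds to O7 and N8 change. Si1 lies two bonds from C6 on each side, through N8 on the left-hand side and through O7 on the right-hand side.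

A reaction energy is, for both members, the difference between the reactant and the product, each at its lowest located minimum, left-hand side subtracted from right-hand side; neither the kind of energy nor the medium changes: each number is an electronic reaction energy in the gas phase; lower means more negative or less positive, and a lower member is named only where the two differ by more than 1.0 kcal/mol; the same structures, those optimised at B3LYP-D3(BJ)/def2-SVP, are used at both levels. Taken at B3LYP/def2-SVP, the reaction energy is 3.1 kcal/mol in the propyl member's case and 1.9 kcal/mol in the hydrogen member's, so that the hydrogen member lies 1.2 kcal/mol lower. The propyl member's reaction energy at B3LYP-D3(BJ)/def2-SVP amounts to 4.2 kcal/mol, the hydrogen member's to 4.0 kcal/mol: too close to call, the difference being 0.2 kcal/mol. On paper, the hydrogen member's reaction forwards and the propyl member's backwards add up to an exchange, whose energy is the hydrogen member's reaction energy less the propyl member's. Between B3LYP/def2-SVP and B3LYP-D3(BJ)/def2-SVP the shifts in reaction energy are +1.1 kcal/mol for the propyl member, +2.1 kcal/mol for the hydrogen member; the difference between the two changes by 1.0 kcal/mol, from -1.2 kcal/mol to -0.2 kcal/mol. The count for this class covers 244 pairs built from 171 reactions: the median sizes are 1.9 kcal/mol for the shift of a reaction energy and 0.2 kcal/mol for the change of a difference; in eight pairs out of ten the change stays at 0.5 kcal/mol or less; of 115 pairs with a lower member at B3LYP/def2-SVP, that member is still the lower at B3LYP-D3(BJ)/def2-SVP in 104, the other one in none, and the call is too close in 11; this pair is part of that count. If a further pair from the class is to be judged, the difference at B3LYP-D3(BJ)/def2-SVP can be put equal to the one at B3LYP/def2-SVP, a rule that is off by 0.5 kcal/mol or less eight times out of ten; the ranking is kept in 104 of 115 ranked pairs; one reaction energy alone shifts by 1.9 kcal/mol in the median, at least double the 0.2 kcal/mol of a difference; what is measured is the change of level, not the error of either level. The rule, applied to this pair, misses by 1.0 kcal/mol, outside the 0.5 kcal/mol allowed; the ranking that can be given at B3LYP/def2-SVP, with the hydrogen member lower, is too close to call at B3LYP-D3(BJ)/def2-SVP.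

How often such an estimate holds was counted on some computed cases of the class; for further cases it may hold less often.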